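Bonds to make and break in `Fc1ccc([C:8]#[N+:7][O-:5])cc1.CC[C:1]#[CH:2]>>CC[c:1]1[c:8](-c2ccc(F)cc2)[n:7][o:5][cH:2]1`: C8-C1 and O5-C2 form, and the drawing breaks none. The step drawn here, read from left to right, is a 1,3-dipolar cycloaddition of a nitrile oxide to an alkyne. In the nitrile oxide `Fc1ccc([C:8]#[N+:7][O-:5])cc1`, C8 carries a para-fluorophenyl group and is triply bonded to N7. N7 bears the formal positive charge, and O5, singly bonded to N7, bears the formal negative charge. The alkyne `CC[C:1]#[CH:2]` is a terminal one: C2 carries the hydrogen, C1 carries the ethyl group, and C1-C2 is drawn as a triple bond. The new C8-C1 bond joins the aryl-bearing carbon to the ethyl-bearing carbon, and the new O5-C2 bond joins the oxygen to the carbon with the hydrogen. The product `CC[c:1]1[c:8](-c2ccc(F)cc2)[n:7][o:5][cH:2]1` is an isoxazole, a five-membered ring of C1, C8, N7, O5 and C2, with the aryl and ethyl groups on neighbouring ring carbons. None of its atoms carries a formal charge. All barriers rest on electronic energies from B3LYP-D3(BJ)/def2-SVP; nothing was optimised in a solvent model: the gas-phase geometries are kept, and the energy in such a model is computed on them as they are; every barrier is taken from the separated molecules. This step has a barrier of 12.1 kcal/mol in the gas phase and one of 13.0 kcal/mol in a conductor-like polarizable continuum model of toluene, and the shift is +0.9 kcal/mol. Taking the 285 counted steps of the class together, a median shift of +1.1 kcal/mol is found, and a span of +0.6 kcal/mol to +1.6 kcal/mol for eight of ten; this step belongs to those counted and lies within that span. Should a further step of the class come up, to get the barrier in the conductor-like model of toluene, add 1.1 kcal/mol to the one in the gas phase; the margin that goes with the estimate is 0.5 kcal/mol, the span's greatest distance from the median; what the margin covers is the shift's spread among the counted steps, not a model's error. This step's barrier by the rule is 12.1 kcal/mol plus 1.1 kcal/mol, which is 13.2 kcal/mol; the barrier computed in the conductor-like model of toluene is 13.0 kcal/mol; the two lie 0.2 kcal/mol apart, inside the margin; with nothing added the gap would be 0.9 kcal/mol.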